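How high is the barrier in this step, you ask? Let us begin at the drawing, the cobalt hydride alkene complex: `[CoH:1]<-1(<-[CH:2](c2nc3c(n2[C@@H]2O[C@@H](CC2)CO)ncnc3N)=[CH2:4]1)(<-[C-:5]#[O+])(<-[C-]#[O+])<-[C-]#[O+]>>[Co:1]([CH2:4][CH2:2]c1n(c2ncnc(N)c2n1)[C@H]1CC[C@H](O1)CO)(<-[C-]#[O+])(<-[C-:5]#[O+])<-[C-]#[O+]`. At the start Co1 carries three carbon monoxide ligands. Co1 also holds H1 and, side-on, the alkene C2-C4. C4 is the terminal carbon of that alkene, and C2 carries a purine. This purine is an adenine, a system of fused rings with an amino group, and one of its ring nitrogens bears an oxolane ring with a hydroxymethyl group. The purine and the oxolane ring appear unchanged in the end drawing, and the named atoms are the ones to watch. The step is a hydride shift from cobalt to the inner carbon of a bound alkene. C2-H1 forms, and Co1-H1 and Co1-C2 pass into an agostic contact. In the end drawing Co1 is bonded to C4, and C2 has gained H1, which leaves a chain running from the metal to the purine. The energies and structures stem from OrbMol v2 (a neural network potential); OrbMol v2 imitates ωB97M-V/def2-TZVPD, and a small network trained at that level on like steps corrected geometries and energies alike.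

The drawing leaves some matters open, so let us take them as questions. Which spin state does the complex take? All three points were treated with paired spins, as a singlet. Can the ligands sit in another arrangement on the metal? One arrangement of the ligands was computed. Can another part of the molecule react? No other reactive group of the molecule was tried. What comes before and after this step? The other steps of the cycle were not computed. How does the alkene lie against the hydride? At the start the alkene lies across the line from Co1 to H1, and at the saddle point it is still partly turned. Where does C5, the labelled carbonyl carbon, stand on the metal? On Co1, C5 starts opposite H1, and at the end it stands beside H1. What does the end drawing leave out? At the end H1 and C2 are held by Co1 in an agostic contact that is not drawn.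

Now follow the lengths through the three points. Co1-H1 moves from 1.47 Å in the first minimum to 1.49 Å at the saddle and to 1.75 Å in the second minimum. Co1-C2 is 2.08 Å in the first minimum, 2.09 Å at the transition state and 2.23 Å in the second minimum. C2-H1 moves from 1.59 Å in the transition state to 1.17 Å in the second minimum, and at the saddle point the angle Co1-H1-C2 comes to 85°. At the transition state C2-C4 measures 1.42 Å; it is 1.39 Å in the first minimum and 1.51 Å in the second minimum. At the transition state Co1-C4 is 2.04 Å, in the second minimum 1.96 Å, and Co1-C5 reads 1.80 Å at the saddle point, against 1.85 Å in the first minimum and 1.79 Å in the second minimum.

That leaves the energies, which answer your question. The measure is gas-phase electronic energy, from the starting minimum. The answer is a barrier of 12.3 kcal/mol. A single initial conformer underlies the barrier. The second minimum sits 4.5 kcal/mol above the first, which leaves a return barrier of 7.8 kcal/mol. Electronic energies hold no zero-point energy, while a hydrogen moves in this step. Which carbon ends on cobalt was set by the drawing and not found by the calculation.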